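`C[S@@:6](=[O:8])[S:2][CH:3](CC#N)CC#N`

Five atoms form the ring in which the bonds of this step change: C3, S2, S6, O8 and H3. The reaction as drawn is `C[S@@:6](=[O:8])[S:2][CH:3](CC#N)CC#N>>C[S:6][OH:8].N#CC[C:3](CC#N)=[S:2]`. As drawn, from left to right, this step is a syn elimination of a thiosulfinate over five centres, giving a thiocarbonyl compound and a sulfenic acid. In the reactant `C[S@@:6](=[O:8])[S:2][CH:3](CC#N)CC#N`, S6 bears a methyl group, carries O8 by a double bond and is joined to S2 by a single bond; S2 is joined to C3, and C3 holds H3 and two arms, each a methylene group with a cyano group at its tip. The drawing marks S6 as a stereocentre. On the other side stand two molecules: `C[S:6][OH:8]`, in which O8 carries the former H3 and remains on S6, and `N#CC[C:3](=[S:2])CC#N`, in which S2 is double-bonded to C3 and the two cyano arms are unchanged.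

Reading the two sides against each other, H3-O8 forms, while H3-C3 breaks and S2-S6 breaks. C3-S2 rises to a double bond, and S6-O8 drops to a single bond. H3 passes from C3 to O8 in the same step in which S2-S6 is lost. What the drawn structures leave open is the course of these changes along the path and the height of the barrier.

Two conventions apply from here on. By bond order is meant the Wiberg bond order in the IAO basis. Unless the sentence names something else, read every energy as electronic energy at B3LYP-D3(BJ)/def2-SVP in the gas phase and every barrier as measured from the minimum at the reactant end of the path.

Where on the path does the transition state lie? The transition state comes at 54% of the stretch of the path in which the bonds change. And how far have the bond changes come there? Judged by how far the bond changes have come at the transition state, 54% on average (under 40% early, over 60% late), the transition state is central; the per cent of the stretch says where it lies on the way, which is another measure. The atom to watch at this place is H3, and with it S2-S6: once 54% of the stretch of the path in which the bonds change lies behind, the electronic energy at B3LYP-D3(BJ)/def2-SVP in the gas phase has come to 15.3 kcal/mol above the minimum at the reactant end of the path; H3-O8 measures 1.19 Å (bond order 0.49), H3-C3 measures 1.41 Å (0.39), S2-S6 measures 2.57 Å (0.44).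

How high does the path reach? For this climb the calculation gives a barrier that comes to 15.3 kcal/mol in electronic energy above the minimum at the reactant end of the path at B3LYP-D3(BJ)/def2-SVP in the gas phase. Beside it stands a barrier that comes to 25.6 kcal/mol in electronic energy above the minimum at the reactant end of the path at ωB97M-V/def2-TZVP//B3LYP-D3(BJ)/def2-SVP in the gas phase.

Do H3-C3 and H3-O8 change one after the other, or in concert? Along the path H3-C3 and H3-O8 change together. And at the transition state, which of the two has come further? At the transition state, H3-C3 and H3-O8 are about equally far along. At which point of the stretch do the three drawn bonds reach the midpoint of their change? H3-O8 has made half of its change by 52% of the stretch of the path in which the bonds change, H3-C3 has made half of its change by 52% of that stretch, and S2-S6 has made half of its change by 55% of that stretch.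

As a whole, the path runs in one stage. Then H3-O8, H3-C3 and S2-S6 come into view once more: once 100% of the stretch of the path in which the bonds change lies behind, the electronic energy at B3LYP-D3(BJ)/def2-SVP in the gas phase has come to 10.2 kcal/mol above the minimum at the reactant end of the path; H3-O8 measures 0.99 Å (bond order 0.79), H3-C3 measures 1.95 Å (0.08), S2-S6 measures 2.81 Å (0.20). The calculation assigns the step a reaction energy that comes to 9.5 kcal/mol in electronic energy between the minima at the two ends of the path at B3LYP-D3(BJ)/def2-SVP in the gas phase. A basis as small as def2-SVP describes oxidised sulfur poorly. With the geometries unchanged, a better level, ωB97M-V/def2-TZVP, gives this step a reaction energy of +18.9 kcal/mol.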